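In `NC(=O)c1c[c:8]([O:7][CH2:5][CH:1]=[CH2:10])[cH:3][cH:2][cH:6]1` an allyl group hangs on the ether oxygen O7, which sits on ring carbon C8. The neighbouring ring carbon C3 carries a hydrogen, and the carboxamide group stands on a ring carbon that is bonded neither to C8 nor to C3. The allyl chain runs from O7 through C5 and C1 to the terminal methylene C10. On the way to `NC(=O)C1=C[C:8](=[O:7])[C@H:3]([CH2:10][CH:1]=[CH2:5])[CH:2]=[CH:6]1`, C3-C10 forms and O7-C5 breaks in the same step. C8-O7 rises to a double bond, and C5-C1 rises to a double bond, while C1-C10 drops to a single bond. Six of the labelled atoms, C5, C1, C10, C3, C8 and O7, form the ring of the transition state, whose shape is a boat; the change at C2-C6 lies outside that ring.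

The forecaster reasoned that giving up the cyclic conjugation of the benzene ring would be the main cost of the step. It reasoned that a chair arrangement would already have a high barrier, and that the boat should add a penalty on top of it. The carboxamide group was expected to add slightly to the barrier by making the ring a poorer partner for C10. For the product, the forecaster argued that the new carbonyl group and the new carbon-carbon bond would offset the dearomatisation, so that the step should end slightly above the reactant.

A convention comes before the energies: unless something else is named, an energy here is an electronic energy at ωB97M-V/def2-TZVP on geometries from B3LYP-D3(BJ)/def2-SVP in the gas phase, and a barrier is counted from the reactant at its lowest located minimum. For this saddle point the calculation finds a barrier in electronic energy above the reactant at its lowest located minimum at ωB97M-V/def2-TZVP//B3LYP-D3(BJ)/def2-SVP in the gas phase that comes to 45.3 kcal/mol. Concerning that height, the blind forecast of 37.0 kcal/mol for the barrier in electronic energy above the reactant at its lowest located minimum at ωB97M-V/def2-TZVP//B3LYP-D3(BJ)/def2-SVP in the gas phase was 8.3 kcal/mol too low. The dienone side is described by a 10.3 kcal/mol reaction energy in electronic energy between the separate, relaxed molecules of the two sides at ωB97M-V/def2-TZVP//B3LYP-D3(BJ)/def2-SVP in the gas phase. The blind forecast of 4.0 kcal/mol for the reaction energy in electronic energy between the separate, relaxed molecules of the two sides at ωB97M-V/def2-TZVP//B3LYP-D3(BJ)/def2-SVP in the gas phase was 6.3 kcal/mol too low.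

The same saddle point can be quoted in other kinds of energy. As to the zero-point energy, going from electronic energy to electronic energy with zero-point energy at B3LYP-D3(BJ)/def2-SVP in the gas phase lowers the barrier, counted from the reactant at its lowest located minimum, by 1.8 kcal/mol. Turning to the enthalpy, going from electronic energy to enthalpy at B3LYP-D3(BJ)/def2-SVP in the gas phase lowers the barrier, counted from the reactant at its lowest located minimum, by 2.1 kcal/mol. The free energy of activation is the difference in free energy between the transition state and the chosen starting point, thermal and entropic terms included. In the harmonic treatment, going from electronic energy to free energy (harmonic, 1 atm) at B3LYP-D3(BJ)/def2-SVP in the gas phase lowers the barrier, counted from the reactant at its lowest located minimum, by 1.1 kcal/mol. With the softest vibrations handled separately, going from electronic energy to free energy (low modes after Grimme, 1 atm) at B3LYP-D3(BJ)/def2-SVP in the gas phase lowers the barrier, counted from the reactant at its lowest located minimum, by 1.4 kcal/mol. Changing the standard state leads to a barrier in free energy (harmonic, 1 M) above the reactant at its lowest located minimum at ωB97M-V/def2-TZVP//B3LYP-D3(BJ)/def2-SVP in the gas phase that comes to 44.2 kcal/mol.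

The starting point of the count is a further choice, and following the path back from the saddle point yields a barrier in electronic energy above the minimum at the reactant end of the path at ωB97M-V/def2-TZVP//B3LYP-D3(BJ)/def2-SVP in the gas phase that comes to 44.3 kcal/mol.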